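On `CC(C)(C)[N+:1](=[CH2:5])[O-:7]` a tert-butyl group sits on N1, which also carries O7 and the methylene end C5; as drawn, N1 has the formal plus charge and O7 the formal minus. On `O=C[CH:9]=[CH2:2]` the formyl group sits on C9, and C2 is the methylene end next to it. The whole step as drawn: `CC(C)(C)[N+:1](=[CH2:5])[O-:7].O=C[CH:9]=[CH2:2]>>CC(C)(C)[N:1]1[CH2:5][C@H:9](C=O)[CH2:2][O:7]1`. The step drawn here, read from left to right, is a 1,3-dipolar cycloaddition of a nitrone to an alkene.

Reading the drawing bond by bond: C5-C9 forms and O7-C2 forms. C5-N1 drops to a single bond, and C9-C2 drops to a single bond. In the product, N1, C5, C9, C2 and O7 make a five-membered ring. The tert-butyl group stays on N1 and the formyl group stays on C9, now a stereocentre.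

The saddle point and the minima on both sides were optimised at B3LYP-D3(BJ)/def2-SVP. Every other level in these notes is a single point on those geometries. At the saddle point the reacting atoms form a ring of five atoms; the shape is endo, and the formyl group is s-cis to the reacting C9-C2 double bond.

Open points for me: how high is the barrier, what changes when the complex of the two partners is the starting point, and how far apart do the numbers lie from level to level?

The setting, unless another is named: electronic energy, B3LYP-D3(BJ)/def2-SVP, the gas phase, with a barrier measured from the separated molecules. The step has a barrier of 0.3 kcal/mol above the separated molecules, in electronic energy at B3LYP-D3(BJ)/def2-SVP in the gas phase. The complex is the second starting point, and from it the calculation has a barrier of 9.2 kcal/mol above the complex of the two partners, in electronic energy at B3LYP-D3(BJ)/def2-SVP in the gas phase. Counted from the complex of the two partners the barrier in electronic energy at B3LYP-D3(BJ)/def2-SVP in the gas phase is 8.9 kcal/mol higher than counted from the separated molecules. One caution: in a basis of this size each partner borrows the other's basis functions once the two are close, which lowers the complex and the transition state by a few kcal/mol against the separated molecules (basis-set superposition).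

Now the other end of the step. Going from the two reactants to `CC(C)(C)N1C[C@H](C=O)CO1`, the calculation finds a -26.5 kcal/mol reaction energy between the separate, relaxed molecules of the two sides, in electronic energy at B3LYP-D3(BJ)/def2-SVP in the gas phase.

Next on my list is B3LYP/def2-SVP, with its name so close to the geometry's own level. What does this single point say for the two ends of the step? It has a barrier of 8.5 kcal/mol above the separated molecules, in electronic energy at B3LYP/def2-SVP//B3LYP-D3(BJ)/def2-SVP in the gas phase. For the product side there is a -20.8 kcal/mol reaction energy between the separate, relaxed molecules of the two sides, in electronic energy at B3LYP/def2-SVP//B3LYP-D3(BJ)/def2-SVP in the gas phase. Set against B3LYP-D3(BJ)/def2-SVP, B3LYP/def2-SVP//B3LYP-D3(BJ)/def2-SVP raises the barrier, counted from the separated molecules, by 8.2 kcal/mol; both barriers are in electronic energy in the gas phase.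

Then on to ωB97X-D/def2-SVP, a functional with another name, and the same questions for it. This single point has a barrier of 1.8 kcal/mol above the separated molecules, in electronic energy at ωB97X-D/def2-SVP//B3LYP-D3(BJ)/def2-SVP in the gas phase. Set against B3LYP-D3(BJ)/def2-SVP, ωB97X-D/def2-SVP//B3LYP-D3(BJ)/def2-SVP raises the barrier, counted from the separated molecules, by 1.5 kcal/mol; both barriers are in electronic energy in the gas phase. The complex comes back as a starting point here, with a barrier of 9.6 kcal/mol above the complex of the two partners, in electronic energy at ωB97X-D/def2-SVP//B3LYP-D3(BJ)/def2-SVP in the gas phase. The product side stands at a -33.6 kcal/mol reaction energy between the separate, relaxed molecules of the two sides, in electronic energy at ωB97X-D/def2-SVP//B3LYP-D3(BJ)/def2-SVP in the gas phase.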